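`O=[S:3]1(=O)[CH2:4][CH:8]=[CH:1][CH:7]=[C:2](Cl)[CH2:5]1>>O=[S:3]=O.Cl[C:2](/[CH:7]=[CH:1]\[CH:8]=[CH2:4])=[CH2:5]`

`O=[S:3]1(=O)[CH2:4][CH:8]=[CH:1][CH:7]=[C:2](C(F)(F)F)[CH2:5]1>>O=[S:3]=O.FC(F)(F)[C:2](/[CH:7]=[CH:1]\[CH:8]=[CH2:4])=[CH2:5]`

The two reactions shown share their class: either one, taken from left to right as drawn, is a cheletropic loss of sulfur dioxide from a 2,7-dihydrothiepine 1,1-dioxide to a hexa-1,3,5-triene whose middle double bond is cis along the chain.

One group separates the two reactions: the chloro member bears a chlorine atom on C2, and the trifluoromethyl member bears a trifluoromethyl group there. The left-hand side of each reaction is one molecule, a seven-membered ring of six carbon atoms and a sulfur atom that carries two oxygen atoms. The right-hand side is two molecules: sulfur dioxide and an open chain of six carbon atoms. The chain ends in C4 and C5. The same bonds change in both members. C4-S3 and C5-S3 break, so the ring is open and S3 stands in the sulfur dioxide. C4-C8, C1-C7 and C2-C5 rise to double bonds. C8-C1 and C7-C2 drop to single bonds. The changed group sits on C2 on both sides of the reaction. C2 is itself an atom whose bonds change, at C7-C2 and at C2-C5, and it stands next to C5, one of the two carbon atoms that lose their bond to S3. On the right-hand side, C2 is the inner carbon of the terminal double bond C2-C5.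

Neither the kind of energy nor the medium changes: each number is an electronic reaction energy in the gas phase; the same structures, those optimised at B3LYP-D3(BJ)/def2-SVP, are used at both levels; for both members the reaction energy is taken between the separate, relaxed molecules of the two sides, right-hand side less left-hand side; which member has the lower, that is the more negative, reaction energy is said only for differences above 1.0 kcal/mol.

At M06-2X/def2-TZVP the reaction energy of the chloro member is 21.6 kcal/mol and that of the trifluoromethyl member 22.4 kcal/mol: a difference of 0.8 kcal/mol, too close to call.

The chloro member's reaction energy at ωB97M-V/def2-TZVP amounts to 21.6 kcal/mol, the trifluoromethyl member's to 22.8 kcal/mol; the chloro member's reaction energy is the lower of the two, by 1.2 kcal/mol.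

The difference, the trifluoromethyl member's reaction energy less the chloro member's, is itself a reaction energy: that of a formal exchange, the trifluoromethyl member's reaction run forwards and the chloro member's run backwards.

The chloro member's reaction energy shifts by 0.0 kcal/mol between M06-2X/def2-TZVP and ωB97M-V/def2-TZVP; the trifluoromethyl member's shifts by +0.4 kcal/mol; the difference was +0.8 kcal/mol and becomes +1.2 kcal/mol: a change of 0.4 kcal/mol.

In this class, where 128 pairs of 92 reactions are counted, 0.2 kcal/mol is the median size of a difference's change, 0.1 kcal/mol that of a reaction energy's shift; in eight pairs out of ten the change is 0.4 kcal/mol or less; a lower member is named at M06-2X/def2-TZVP in 71 pairs; at ωB97M-V/def2-TZVP that member stays lower in 67, gives way in none, and the call is too close in 4; this pair was itself counted for the class.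

For one more pair from the class, take the difference as it stands at M06-2X/def2-TZVP and use that value at ωB97M-V/def2-TZVP: eight pairs out of ten stay within 0.4 kcal/mol; of the 71 ranked pairs the ranking survives in 67; here the difference is no steadier than a single reaction energy, whose median shift is 0.1 kcal/mol against 0.2 kcal/mol; agreement between the two settings is counted; the accuracy of either level is a separate matter.

This pair's own difference changes by 0.4 kcal/mol between the two settings, within the rule's 0.4 kcal/mol; no ranking can be given at M06-2X/def2-TZVP; at ωB97M-V/def2-TZVP the chloro member is the lower.

How often such an estimate holds was counted on some computed cases of the class; for further cases it may hold less often.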